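Bonds to make and break, read off `C[Si](C)(C)C[C-:9]([CH:3]=[CH2:6])[N+:4]#[C:7]C>>C[Si](C)(C)C[C:9]1=[CH:3][CH2:6][C:7](C)=[N:4]1`: C7-C6 has to form, and no bond is drawn as breaking outright. As drawn, from left to right, this step is a 1,5-electrocyclisation of a C-vinyl nitrile ylide.

Start with the reactant, the open-chain ylide. C9 carries the formal negative charge and has three neighbours: N4, the vinyl carbon C3 and the methylene of the trimethylsilylmethyl group. N4 carries the formal positive charge and is triple-bonded to C7, and C7 bears a methyl group. The vinyl group ends at C6, a methylene end with two hydrogens. The chain of reacting atoms runs C6, C3, C9, N4, C7, so a bond between its two ends gives a five-membered ring. The new bond C7-C6 closes that ring. C9-C3 rises to a double bond, and C3-C6 drops to a single bond. The triple bond at N4 is drawn double in the product, which is neutral, with no formal charges. C6 is now a ring methylene, and C7 is an imine carbon bearing the methyl group.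

The two barriers told here count from the reactant at its lowest located minimum; in this class one molecule passes through the saddle point; all at B3LYP-D3(BJ)/def2-SVP in the gas phase, the geometries and harmonic frequencies too. To the electronic barrier is added the change in zero-point energy, the energy that a molecule's vibrations keep even at absolute zero. A correction of -0.8 kcal/mol leads from this step's barrier of 12.9 kcal/mol in electronic energy to 12.1 kcal/mol with zero-point energy. -0.5 kcal/mol is the median correction over 73 of the class's steps, and -0.6 kcal/mol to -0.3 kcal/mol holds four in five of them; the step told here lies under that range. With 0.5 kcal/mol taken off, the electronic barrier met the barrier with zero-point energy within 0.2 kcal/mol in at least four of five counted steps; the same serves for a further step of the class. 12.9 kcal/mol less 0.5 kcal/mol leaves 12.4 kcal/mol; computed: 12.1 kcal/mol; the gap, 0.3 kcal/mol, lies outside the margin.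

How often such an estimate holds was counted on some computed cases of the class; for further cases it may hold less often.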